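Note to self, groups before anything else: `C/[N:4]=[C:5](\C1CC1)[N-:8][N+:3]#[C:2]c1ccccc1>>C[n:4]1[c:5](C2CC2)[n:8][n:3][c:2]1-c1ccccc1` has a methyl group on N4, a cyclopropyl group on C5 and a phenyl group on C2. The step drawn here, read from left to right, is a ring closure of an N-imidoyl nitrile imine to a 4H-1,2,4-triazole. Now the reactant, `C/[N:4]=[C:5](/[N-:8][N+:3]#[C:2]c1ccccc1)C1CC1`, read along its open chain: C2, N3, N8, C5, N4. C2 carries its phenyl ring and a triple bond to N3, and N3 bears the formal positive charge. N8 stands between N3 and C5 and bears the formal negative charge. C5 is flanked by N8 and N4, with the cyclopropyl group as its third substituent, and it has a double bond to N4. N4 is the other end of the chain and carries the methyl group. The two chain ends are C2 and N4, and the new bond has to join them. C2-N4 forms and closes the chain into a ring. In the same step, C5-N4 drops to a single bond, N8-C5 rises to a double bond, and C2-N3 drops to a double bond in the Kekulé drawing of the product. New in the product, `C[n:4]1[c:2](-c2ccccc2)[n:3][n:8][c:5]1C1CC1`, is the five-membered ring of N4, C5, N8, N3 and C2, with the formal charges gone from N3 and N8. N4 now bears C2 beside C5 and its methyl group, and C2 now bears N4 beside N3 and its phenyl ring. Both barriers count from the reactant at its lowest located minimum, at B3LYP-D3(BJ)/def2-SVP in the gas phase, with geometries and harmonic frequencies of that level; in this class one molecule passes through the saddle point. A barrier with zero-point energy is the electronic barrier plus the change in the energy that vibrations retain at absolute zero. This step's barrier goes from 4.3 kcal/mol in electronic energy to 3.9 kcal/mol with zero-point energy: by -0.4 kcal/mol. With 65 of the class's steps counted the median correction is -0.5 kcal/mol; four in five range from -0.6 kcal/mol to -0.4 kcal/mol; the step told here lies at the upper end of that range. On a further step of the class take 0.5 kcal/mol off the electronic barrier and keep a margin of 0.1 kcal/mol: that held in at least four of five counted steps. For this step the median correction gives 3.8 kcal/mol, the computed barrier 3.9 kcal/mol: a gap of 0.1 kcal/mol, inside the margin.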